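What the forecaster could see were the structures, the bonds that change, the level, the medium and the question asked; what it could not see was any computed number. The reaction as drawn is `c12[c:8]([Cl:7])nc(SCCC)nc2N([C@H](N1)C(=O)N1CCN(C)CC1)Cc1ccccc1.c1cccc[c:9]1[O-:1]>>[C@H]1(N(Cc2ccccc2)c2nc(SCCC)n[c:8]([O:1][c:9]3ccccc3)c2N1)C(=O)N1CCN(C)CC1.[Cl-:7]`. As drawn, the step is an attack of an anion at an aromatic carbon that carries a halogen. The substrate carries a six-membered ring with two nitrogens, fused to a five-membered ring that holds two further nitrogens, one of them bearing a benzyl group. A propylthio group stands on the ring carbon between the two nitrogens of the six-membered ring. In the substrate Cl7 sits on C8, and in the phenoxide the negative charge is drawn on O1, which is bonded to C9. C8-O1 forms and C8-Cl7 breaks, with chloride as the other product.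

The forecaster reasoned that the neighbouring ring nitrogens should make C8 a natural site of attack. It reasoned that the amino nitrogens of the fused ring and the propylthio group should donate into the ring and raise the barrier. The forecaster judged the phenoxide a modest nucleophile since its charge spreads into its own ring. It reasoned that the two partners should be strongly bound to each other and would give up part of that binding to reach C8. That loss should raise the barrier further. The forecaster expected a fairly late transition state for a weak nucleophile on a deactivated ring. Chloride departure should begin there to relieve the charge on the ring. The carbon-oxygen bond should be largely formed and the carbon-chlorine bond should be clearly stretched.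

Both energies and geometries were taken from a neural network potential, OrbMol v2. In all that comes next, energies are gas-phase electronic energy, counted from the complex of the two partners. This step has a 12.6 kcal/mol barrier. The blind forecast of 19.0 kcal/mol for the barrier came out 6.4 kcal/mol too high. Across the whole step the calculation returns a reaction energy of -27.5 kcal/mol, between the path's two minima, with the products together as one complex. A single arrangement and conformer of the partners was followed, and a lower one is not ruled out.

The geometry comes now. GFN2-xTB supplied the Wiberg bond orders and the charges. Next comes the bond that breaks, C8-Cl7. The reactant has a C8-Cl7 separation of 1.73 Å in the path's first minimum. The computed saddle point has C8-Cl7 at 1.78 Å at the transition state. The forecast of 2.10 Å for C8-Cl7 ended up 0.32 Å too long. Beside that length stands a C8-Cl7 bond order of 0.89.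

On the oxygen side, the saddle point carries a C8-O1 bond order of 0.41 and a C9-O1 bond order of 1.24. The product shows a C8-O1 length of 1.37 Å at the product end of the path. The computed saddle point shows a C8-O1 length of 1.88 Å in the transition structure. The guess of 1.85 Å for C8-O1 ended up 0.03 Å too short. The potential approximates ωB97M-V with def2-TZVPD. The energy of the saddle point was lowered by three tenths of a kcal/mol, to agree with DFT on related steps.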